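The reactant `C[N:7](C)[CH2:1][C@H:6](N)[C:8]#N` carries a short chain between two nitrogen functions. The methylene carbon C1 is bonded to the tertiary nitrogen N7, which bears two methyl groups. Its neighbour C6 bears a primary amino group, a hydrogen and the cyano group, whose carbon is C8. The products are `[CH2:1]=[CH:6]N` and `C[N:7](C)[C:8]#N`. In the second of these the cyano carbon sits on the dimethylamino nitrogen, so the cyano group has moved from C6 to N7. For that to happen N7-C8 forms, C6-C8 breaks and C1-N7 breaks. The bond C6-C1 rises to a double bond in the amino-substituted alkene that is left over. The atoms C1, C6, C8 and N7 close a ring of four atoms at the transition state.

From the structures alone, a forecaster expected an expensive four-centre shift. The forecaster reasoned that the lone pair of N7 must reach C8 at an awkward angle while two single bonds loosen. It reasoned further that the primary amino group on C6 could push the cyano fragment away from C6, and that this help should take something off the cost. In the forecaster's view charge separation would build up on the way. The forecaster concluded that C6-C8 would lengthen before C1-N7 lets go, and that the cleavage of C1-N7 would come as a distinct second phase behind the saddle point. The saddle point itself was expected to lie roughly midway in the bond changes.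

Two conventions are needed for the walk along the path. For the energies, what follows is electronic energy at B3LYP-D3(BJ)/def2-SVP in the gas phase wherever nothing else is named, with each barrier counted from the minimum at the reactant end of the path. For the bonds, by bond order is meant the Wiberg bond order in the IAO basis, by charge the IAO charge.

The place to look on the climb is the contact between the amine nitrogen and the cyano carbon, next to the two bonds that must be given up: at 25% of the stretch of the path in which the bonds change the electronic energy at B3LYP-D3(BJ)/def2-SVP in the gas phase is 42.2 kcal/mol above the minimum at the reactant end of the path, with N7-C8 at 1.74 Å (bond order 0.44), C6-C8 at 1.52 Å (0.94), C1-N7 at 1.59 Å (0.93). The next thing to ask is where the top of the profile lies. In the calculation, the transition state lies at 62% of the stretch of the path in which the bonds change. The height of that top comes out as a barrier of 70.8 kcal/mol in electronic energy above the minimum at the reactant end of the path at B3LYP-D3(BJ)/def2-SVP in the gas phase. A single-point energy on the same geometry gives a barrier of 77.7 kcal/mol in electronic energy above the minimum at the reactant end of the path at ωB97M-V/def2-TZVP//B3LYP-D3(BJ)/def2-SVP in the gas phase. As to the height, the blind forecast of 44.0 kcal/mol for the barrier in electronic energy above the minimum at the reactant end of the path at B3LYP-D3(BJ)/def2-SVP in the gas phase came out 26.8 kcal/mol too low. The blind forecast that the transition state would be central holds: judged by how far the bond changes have come, the transition state is central.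

Beyond the top, the three bonds of the ring are worth a second reading: at 75% of the stretch of the path in which the bonds change the electronic energy at B3LYP-D3(BJ)/def2-SVP in the gas phase is 66.9 kcal/mol above the minimum at the reactant end of the path, with N7-C8 at 1.43 Å (bond order 0.98), C6-C8 at 1.90 Å (0.38), C1-N7 at 2.29 Å (0.16).

What remains is the sequence of the bond changes. For the new bond and the carbon-carbon bond that it replaces, along the path N7-C8 changes before C6-C8. The blind forecast that C6-C8 would change before C1-N7 along the path has the numbers leaning against it: they put C1-N7 ahead, though not by enough on every measure for a firm call. Concerning the shape of the profile, the forecast that the path would run in two stages does not hold: the path has a single stage.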